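Before any number is quoted, look at what is drawn. In `C1CCN([C@@H:5]2C[CH:8]=[CH:7][CH:4]=[CH:6]2)C1` the pyrrolidine nitrogen sits on C5, a ring carbon that also carries H5. On one side of C5 lies an unlabelled methylene group, which leads on to C8; on the other side lies C6. The carbons C6, C4, C7 and C8 make up a diene inside the six-membered ring. In `C1CCN([C:5]2=[CH:6][CH:4]=[CH:7][CH2:8]C2)C1` the former H5 stands on C8. So H5-C5 breaks and H5-C8 forms. C5-C6 rises to a double bond, and C6-C4 drops to a single bond. C4-C7 rises to a double bond, and C7-C8 drops to a single bond. The nitrogen now sits on a double-bonded carbon.

How high is the saddle point for this hydrogen shift, and what does the word barrier stand for? A convention has to be fixed beforehand: barriers are counted from the reactant at its lowest located minimum; unless something else is named they are given in electronic energy, in the gas phase, at ωB97M-V/def2-TZVP//B3LYP-D3(BJ)/def2-SVP. Under it the calculation finds a barrier in electronic energy above the reactant at its lowest located minimum at ωB97M-V/def2-TZVP//B3LYP-D3(BJ)/def2-SVP in the gas phase that comes to 37.5 kcal/mol.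

From where is that counted? There is a second starting point, and from it the same saddle point shows a barrier in electronic energy above the minimum at the reactant end of the path at ωB97M-V/def2-TZVP//B3LYP-D3(BJ)/def2-SVP in the gas phase that comes to 37.9 kcal/mol.

What happens once the vibrations are let in? As for the zero-point energy, going from electronic energy to electronic energy with zero-point energy at B3LYP-D3(BJ)/def2-SVP in the gas phase lowers the barrier, counted from the reactant at its lowest located minimum, by 2.9 kcal/mol. The thermal terms come next: going from electronic energy to enthalpy at B3LYP-D3(BJ)/def2-SVP in the gas phase lowers the barrier, counted from the reactant at its lowest located minimum, by 3.3 kcal/mol. What does the free energy make of it? The computed answer is a barrier in free energy (harmonic, 1 atm) above the reactant at its lowest located minimum at ωB97M-V/def2-TZVP//B3LYP-D3(BJ)/def2-SVP in the gas phase that comes to 35.5 kcal/mol. Does the handling of the low modes matter? With that treatment the molecule has a barrier in free energy (low modes after Grimme, 1 atm) above the reactant at its lowest located minimum at ωB97M-V/def2-TZVP//B3LYP-D3(BJ)/def2-SVP in the gas phase that comes to 35.1 kcal/mol.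

One choice is left. The standard state of a free energy for dissolved species is a fixed reference concentration of one mole per litre, in place of the reference pressure used for a gas. Does that choice move the number for a step with a single reactant? On the molar standard state, the optimised structures yield a barrier in free energy (harmonic, 1 M) above the reactant at its lowest located minimum at ωB97M-V/def2-TZVP//B3LYP-D3(BJ)/def2-SVP in the gas phase that comes to 35.5 kcal/mol.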